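Question: how high is the barrier of this step, and how does that number shift with the kind of energy quoted?

In `C1CC1[C:5]#[N+:6][O-:3].COC(=O)[C:4]#[C:8]C(F)(F)F>>COC(=O)[c:4]1[c:5](C2CC2)[n:6][o:3][c:8]1C(F)(F)F`, C5 carries the cyclopropyl group and is bonded to N6, which bears O3; C4 carries the ester group and C8 the trifluoromethyl group. Two new bonds form, C5-C4 and O3-C8, and the ring that closes has five atoms.

The step drawn here, read from left to right, is a 1,3-dipolar cycloaddition of a nitrile oxide to an alkyne.

The forecaster reasoned that the ester group and the trifluoromethyl group would bring the empty orbital of the alkyne low in energy. It reasoned that the cyclopropyl group would push the filled orbital of the dipole upward. The forecaster expected a barrier well below that of an unactivated alkyne. The forecaster reasoned that the multiple bonds of both molecules would be traded for two strong new bonds. It expected the ring of the product to add further stabilisation. It expected a very large release of energy.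

Now the height of the saddle point. Here the level is ωB97M-V/def2-TZVP//B3LYP-D3(BJ)/def2-SVP in the gas phase, energies are told in electronic energy and a barrier is measured from the separated molecules, save where something else is named. The calculation arrives at a 6.4 kcal/mol barrier in electronic energy above the separated molecules at ωB97M-V/def2-TZVP//B3LYP-D3(BJ)/def2-SVP in the gas phase. The blind forecast of 9.0 kcal/mol for the barrier in electronic energy above the separated molecules at ωB97M-V/def2-TZVP//B3LYP-D3(BJ)/def2-SVP in the gas phase lies 2.6 kcal/mol over the calculated value.

Zero-point energy is the first correction, and the step then has a 7.0 kcal/mol barrier in electronic energy with zero-point energy above the separated molecules at ωB97M-V/def2-TZVP//B3LYP-D3(BJ)/def2-SVP in the gas phase. Put as a shift, going from electronic energy to electronic energy with zero-point energy at B3LYP-D3(BJ)/def2-SVP in the gas phase moves the barrier, counted from the separated molecules, by 0.6 kcal/mol: the two values count as about the same. Enthalpy comes next, with a 6.7 kcal/mol barrier in enthalpy above the separated molecules at ωB97M-V/def2-TZVP//B3LYP-D3(BJ)/def2-SVP in the gas phase. Going from electronic energy to enthalpy at B3LYP-D3(BJ)/def2-SVP in the gas phase moves the barrier, counted from the separated molecules, by 0.3 kcal/mol: the two values count as about the same.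

Free energy is the following kind, and going from electronic energy to free energy (harmonic, 1 atm) at B3LYP-D3(BJ)/def2-SVP in the gas phase raises the barrier, counted from the separated molecules, by 15.1 kcal/mol. The saddle point then stands at a 21.5 kcal/mol barrier in free energy (harmonic, 1 atm) above the separated molecules at ωB97M-V/def2-TZVP//B3LYP-D3(BJ)/def2-SVP in the gas phase.

The treatment of low modes after Grimme gives each vibration an entropy between that of a harmonic oscillator and that of a free rotor, the closer to the rotor the softer the vibration, while zero-point energy and enthalpy stay harmonic. This treatment yields a 21.6 kcal/mol barrier in free energy (low modes after Grimme, 1 atm) above the separated molecules at ωB97M-V/def2-TZVP//B3LYP-D3(BJ)/def2-SVP in the gas phase.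

The last choice is the standard state, which leads to a 19.6 kcal/mol barrier in free energy (harmonic, 1 M) above the separated molecules at ωB97M-V/def2-TZVP//B3LYP-D3(BJ)/def2-SVP in the gas phase. Its counterpart for the treatment of low modes is a 19.7 kcal/mol barrier in free energy (low modes after Grimme, 1 M) above the separated molecules at ωB97M-V/def2-TZVP//B3LYP-D3(BJ)/def2-SVP in the gas phase.

What remains is where the step leads. The path ends with a reaction energy that comes to -85.7 kcal/mol in electronic energy between the minima at the two ends of the path at ωB97M-V/def2-TZVP//B3LYP-D3(BJ)/def2-SVP in the gas phase. The same path has a reaction energy that comes to -80.7 kcal/mol in electronic energy between the minima at the two ends of the path at B3LYP-D3(BJ)/def2-SVP in the gas phase. The two sides show a reaction energy that comes to -91.0 kcal/mol in electronic energy between the separate, relaxed molecules of the two sides at ωB97M-V/def2-TZVP//B3LYP-D3(BJ)/def2-SVP in the gas phase. The blind forecast of -72.0 kcal/mol for the reaction energy in electronic energy between the separate, relaxed molecules of the two sides at ωB97M-V/def2-TZVP//B3LYP-D3(BJ)/def2-SVP in the gas phase lies 19.0 kcal/mol over the calculated value.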